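`O=C(C(F)(F)F)/[CH:3]=[S+:8]/[O-:6].c1ccc(C[C:7]#[CH:5])nc1`

I start with the ring in which the bonds change: C3, S8, O6, C7 and C5, five atoms in all. The reaction as drawn is `O=C(C(F)(F)F)/[CH:3]=[S+:8]/[O-:6].c1ccc(C[C:7]#[CH:5])nc1>>O=C(C(F)(F)F)[C@@H:3]1[S:8][O:6][C:7](Cc2ccccn2)=[CH:5]1`. I read the left side now. One molecule, `O=C(/[CH:3]=[S+:8]/[O-:6])C(F)(F)F`, has the chain C3, S8, O6. C3 is double-bonded to S8. S8 carries a formal plus charge and O6 a formal minus charge. C3 also bears a hydrogen and a carbonyl group, and that carbonyl group holds a trifluoromethyl group. The other molecule, `[CH:5]#[C:7]Cc1ccccn1`, has the triple bond C5-C7. C5 is the end carbon with its hydrogen. C7 carries a methylene group, and the methylene links to a pyridine ring at the carbon next to nitrogen.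

Now the right side. C3 and C5 are joined there, so C3-C5 forms. O6 and C7 are joined there, so O6-C7 forms. That makes two new bonds, and they close the ring. C3-S8 drops to a single bond. C5-C7 is drawn double on the right, and the formal charges are gone.

As drawn, from left to right, this step is a 1,3-dipolar cycloaddition of a sulfine (a thiocarbonyl oxide) to an alkyne. This sulfine has two forms, and this step starts from the one with the larger group on carbon across from the oxygen; its barrier and reaction energy count from that form alone.

Three things stay open. How high is the saddle point? What becomes of that number when I keep the geometries and change the level? Where does the step lead?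

I take them in that order, and I fix the terms now. Unless something else is named, an energy here is an electronic energy at ωB97M-V/def2-TZVP on geometries from B3LYP-D3(BJ)/def2-SVP in the gas phase and a barrier is counted from the separated molecules. For this saddle point the calculation gives a barrier of 21.7 kcal/mol above the separated molecules, in electronic energy at ωB97M-V/def2-TZVP//B3LYP-D3(BJ)/def2-SVP in the gas phase.

On to the second question. I hold the structures still and swap the level. With the saddle point and the minima on both sides kept as optimised at B3LYP-D3(BJ)/def2-SVP, the barrier in electronic energy above the separated molecules in the gas phase comes to 10.3 kcal/mol at B3LYP-D3(BJ)/def2-SVP, 9.5 kcal/mol at B3LYP-D3(BJ)/6-31G(d), 16.0 kcal/mol at M06-2X/6-311+G(d,p), 23.9 kcal/mol at ωB97X-D/def2-TZVP and 21.7 kcal/mol at ωB97M-V/def2-TZVP. I set each method against the geometry's own level, one at a time. With B3LYP-D3(BJ)/def2-SVP as the reference, B3LYP-D3(BJ)/6-31G(d)//B3LYP-D3(BJ)/def2-SVP moves the barrier, counted from the separated molecules, by no more than 0.8 kcal/mol, in electronic energy in the gas phase: the two values count as about the same. I move on to the next method. With B3LYP-D3(BJ)/def2-SVP as the reference, M06-2X/6-311+G(d,p)//B3LYP-D3(BJ)/def2-SVP gives a barrier, counted from the separated molecules, that is 5.7 kcal/mol higher, in electronic energy in the gas phase. One more remains. With B3LYP-D3(BJ)/def2-SVP as the reference, ωB97X-D/def2-TZVP//B3LYP-D3(BJ)/def2-SVP gives a barrier, counted from the separated molecules, that is 13.6 kcal/mol higher, in electronic energy in the gas phase.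

Now the third question, the end of the path. The product is `O=C([C@H]1C=C(Cc2ccccn2)OS1)C(F)(F)F`, with the ring closed. The step has a reaction energy of -50.3 kcal/mol between the minima at the two ends of the path, in electronic energy at B3LYP-D3(BJ)/def2-SVP in the gas phase. The same path has a reaction energy of -46.0 kcal/mol between the minima at the two ends of the path, in electronic energy at ωB97M-V/def2-TZVP//B3LYP-D3(BJ)/def2-SVP in the gas phase.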